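Bonds to make in `C[CH:5]=[N+:7]=[N-:8].CC(C)(C)C[C:4]#[CH:9]>>CC(C)(C)C[C:4]1=[CH:9][C@H:5](C)[N:7]=[N:8]1`: C5-C9 forms and N8-C4 forms, and the drawing marks nothing as broken outright. C5-N7 drops to a single bond. C9-C4, triple on the left, stands as a double bond in the product. Walking round the new ring gives C4, C9, C5, N7, N8, so a five-membered ring closes, with the neopentyl group on C4 and the methyl group on C5.

The step drawn here, read from left to right, is a 1,3-dipolar cycloaddition of a diazo compound to an alkyne.

Questions for later me: how high is the barrier of this one saddle point, and is "the barrier" one number or several? What becomes of it when the kind of energy changes, and what when the level changes?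

Convention to fix before anything else: unless something else is named, barriers are counted from the separated molecules and given in electronic energy, in the gas phase, at ωB97M-V/def2-TZVP//B3LYP-D3(BJ)/def2-SVP. From there the calculation arrives at a barrier that comes to 14.8 kcal/mol in electronic energy above the separated molecules at ωB97M-V/def2-TZVP//B3LYP-D3(BJ)/def2-SVP in the gas phase.

Now up the ladder of energy kinds, one rung at a time, same saddle point throughout. Next comes a barrier that comes to 15.8 kcal/mol in electronic energy with zero-point energy above the separated molecules at ωB97M-V/def2-TZVP//B3LYP-D3(BJ)/def2-SVP in the gas phase. The rung after that is a barrier that comes to 15.3 kcal/mol in enthalpy above the separated molecules at ωB97M-V/def2-TZVP//B3LYP-D3(BJ)/def2-SVP in the gas phase.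

The free energy of activation is the difference in Gibbs free energy between the saddle point and the starting molecules, the quantity that enters the rate expression of transition-state theory.

The harmonic rung is a barrier that comes to 27.9 kcal/mol in free energy (harmonic, 1 atm) above the separated molecules at ωB97M-V/def2-TZVP//B3LYP-D3(BJ)/def2-SVP in the gas phase. At B3LYP-D3(BJ)/def2-SVP in the gas phase, free energy (harmonic, 1 atm) in place of electronic energy raises the barrier, counted from the separated molecules, by 13.1 kcal/mol. Swapping in the other treatment of the low modes gives a barrier that comes to 28.7 kcal/mol in free energy (low modes after Grimme, 1 atm) above the separated molecules at ωB97M-V/def2-TZVP//B3LYP-D3(BJ)/def2-SVP in the gas phase. At B3LYP-D3(BJ)/def2-SVP in the gas phase, free energy (low modes after Grimme, 1 atm) in place of electronic energy raises the barrier, counted from the separated molecules, by 13.9 kcal/mol. Then the standard state gets switched, and the harmonic number becomes a barrier that comes to 26.0 kcal/mol in free energy (harmonic, 1 M) above the separated molecules at ωB97M-V/def2-TZVP//B3LYP-D3(BJ)/def2-SVP in the gas phase. Both changes at once bring a barrier that comes to 26.8 kcal/mol in free energy (low modes after Grimme, 1 M) above the separated molecules at ωB97M-V/def2-TZVP//B3LYP-D3(BJ)/def2-SVP in the gas phase.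

Back to bare electronic energy for the second question, with the geometries kept and only the single-point method swapped. Keeping the structures of the saddle point and of the minima on both sides as B3LYP-D3(BJ)/def2-SVP gave them, the barrier in electronic energy above the separated molecules in the gas phase is 11.6 kcal/mol at B3LYP-D3(BJ)/def2-SVP, 13.4 kcal/mol at M06-2X/6-31G(d), 14.6 kcal/mol at ωB97X-D/def2-SVP and 14.8 kcal/mol at ωB97M-V/def2-TZVP. Two of those gaps to the geometry's own level are worth writing out. In electronic energy in the gas phase, the change from B3LYP-D3(BJ)/def2-SVP to M06-2X/6-31G(d)//B3LYP-D3(BJ)/def2-SVP raises the barrier, counted from the separated molecules, by 1.8 kcal/mol. In electronic energy in the gas phase, the change from B3LYP-D3(BJ)/def2-SVP to ωB97X-D/def2-SVP//B3LYP-D3(BJ)/def2-SVP raises the barrier, counted from the separated molecules, by 3.0 kcal/mol.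

Last, where the step leads, to the ring product. The step shows a -49.7 kcal/mol reaction energy in electronic energy between the minima at the two ends of the path at B3LYP-D3(BJ)/def2-SVP in the gas phase. The path ends with a -53.7 kcal/mol reaction energy in electronic energy between the minima at the two ends of the path at ωB97M-V/def2-TZVP//B3LYP-D3(BJ)/def2-SVP in the gas phase.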